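`CS[C:5]1=[CH:8][C@H:2]2[CH:9]=[CH:10][C@:3]1(C)[O:1][C:6]2=O>>CS[c:5]1[c:3](C)[cH:10][cH:9][cH:2][cH:8]1.O=[C:6]=[O:1]`

`CO[C@:3]12[CH:10]=[CH:9][C@H:2]([C:6](=O)[O:1]1)[CH:8]=[C:5]2SC>>CO[c:3]1[cH:10][cH:9][cH:2][cH:8][c:5]1SC.O=[C:6]=[O:1]`

One class holds both reactions shown: taken from left to right as drawn, either one is a retro-Diels-Alder loss of carbon dioxide from the bicyclic adduct of a 2-pyrone and an alkyne.

In the methyl member and the methoxy member alike, the left-hand side is one bicyclic lactone. Its six-membered carbon ring runs C2, C8, C5, C3, C10, C9, with double bonds at C8-C5 and C9-C10 and a methylthio group on C5. The lactone unit of C6 and O1 bridges that ring from C2 to C3. The right-hand side of each reaction is two separate molecules: carbon dioxide, built from C6, O1 and the carbonyl oxygen, and a benzene ring bearing the methylthio group. Two bonds break, C2-C6 and C3-O1, and the bridge is gone from the ring. No new bond joins atoms that were apart on the left-hand side. O1-C6 rises to a double bond. C2-C9, C2-C8, C10-C3 and C3-C5 gain double-bond character, and C9-C10 and C8-C5 become bonds of the benzene ring.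

The one group that changes is the one on C3: a methyl group in the methyl member, a methoxy group in the methoxy member. On the left-hand side it stands directly on a reacting atom, C3, which also carries O1. On the right-hand side it stands on ring carbon C3, next to C5 and across the ring from C2.

The four numbers rest on the structures optimised at B3LYP-D3(BJ)/def2-SVP, on which the harmonic frequencies are computed at the same level; which member has the lower, that is the more negative, reaction energy is said only for differences above 1.0 kcal/mol; the four reaction energies are computed at B3LYP-D3(BJ)/def2-SVP for the gas phase; one definition serves both members: right-hand side less left-hand side, taken between the separate, relaxed molecules of the two sides; in the free energies the temperature is 298.15 K and each molecule is an ideal gas at 1 atm; two product molecules have more free motion than the one reactant had, and only the free energy counts that gain of entropy.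

In electronic energy, -44.6 kcal/mol is computed as the reaction energy of the methyl member, -44.2 kcal/mol as that of the methoxy member; the two differ by 0.4 kcal/mol: too close to call.

Taken in free energy, the reaction energy is -58.2 kcal/mol in the methyl member's case and -57.1 kcal/mol in the methoxy member's, so that the methyl member lies 1.1 kcal/mol lower.

Subtracting the methyl member's reaction energy from the methoxy member's gives the energy of a formal exchange: the methoxy member's reaction forwards, the methyl member's backwards.

On going from electronic energy to free energy the reaction energy of the methyl member shifts by -13.6 kcal/mol, the one of the methoxy member by -12.9 kcal/mol; the difference reads +0.4 kcal/mol in electronic energy and +1.1 kcal/mol in free energy and so changes by 0.7 kcal/mol.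

In this class, where 326 pairs of 245 reactions are counted, 0.4 kcal/mol is the median size of a difference's change, 13.4 kcal/mol that of a reaction energy's shift; in eight pairs out of ten the change is 0.8 kcal/mol or less; of 247 pairs with a lower member in electronic energy, that member is still the lower in free energy in 213, the other one in none, and the call is too close in 34; this pair was itself counted.

Given a further pair from this class, the difference in electronic energy serves as the estimate in free energy, to within 0.8 kcal/mol eight times out of ten; in 213 of the 247 ranked pairs the lower member stays the same; one reaction energy alone shifts by 13.4 kcal/mol in the median, at least double the 0.4 kcal/mol of a difference; the counts compare one setting with the other and give no verdict on the harmonic treatment.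

This pair's own difference changes by 0.7 kcal/mol between the two settings, within the rule's 0.8 kcal/mol; in electronic energy no lower member can be named, while in free energy the methyl member lies lower.

How often such an estimate holds was counted on some computed cases of the class; for further cases it may hold less often.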